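Let us begin with what sits on the reacting atoms, and draw both reactions on the board. The 4-acetylphenyl member runs `CC(=O)c1ccc([C@H:2]2[CH:1]=[CH:6][CH2:7][O:9][S@@:4]2=O)cc1>>CC(=O)c1ccc(/[CH:2]=[CH:1]/[CH:6]=[CH2:7])cc1.O=[S:4]=[O:9]`, and the 2-pyridyl member runs `O=[S@:4]1[O:9][CH2:7][CH:6]=[CH:1][C@@H:2]1c1ccccn1>>O=[S:4]=[O:9].c1ccc(/[CH:2]=[CH:1]/[CH:6]=[CH2:7])nc1`. Each reactant holds a six-membered ring of C2, C1, C6, C7, O9 and S4, with a double bond between C1 and C6. Reading from left to right, C2-S4 breaks and C7-O9 breaks. C2-C1 and C6-C7 each rise to a double bond, C1-C6 drops to a single bond, and O9-S4 rises to a double bond, which gives sulfur dioxide and a diene. The one change is the group on C2, an atom that loses a bond. In the 4-acetylphenyl group the acetyl stands para on the benzene ring, several atoms away from C2. In the 2-pyridyl group the ring nitrogen stands next to the carbon attached to C2.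

The forecaster reasoned that both groups would conjugate with C2 as the bond to S4 lengthened. It thought the remote acetyl group could act only through the pi system. The forecaster expected the nitrogen next to the attachment point to stabilise C2 at least as strongly. It also reasoned that the nitrogen lone pair could offer sulfur a weak donor contact. The forecaster expected the 2-pyridyl member to have the lower barrier, and it guessed a size for the gap between the two members.

Before we write any energy, we fix the convention: barriers are counted from the reactant at its lowest located minimum; unless something else is named they are given in electronic energy, in the gas phase, at ωB97M-V/def2-TZVP//B3LYP-D3(BJ)/def2-SVP. The blind forecast that the 2-pyridyl member would have the lower barrier holds: the barrier in electronic energy above the reactant at its lowest located minimum at ωB97M-V/def2-TZVP//B3LYP-D3(BJ)/def2-SVP in the gas phase for the 2-pyridyl member, 23.8 kcal/mol, is lower than that for the 4-acetylphenyl member, 25.4 kcal/mol. On the size of the gap, the blind forecast of 1.5 kcal/mol for the gap by which the 2-pyridyl member would lie below the other, both barriers taken in electronic energy above the reactant at its lowest located minimum at ωB97M-V/def2-TZVP//B3LYP-D3(BJ)/def2-SVP in the gas phase, came out 0.1 kcal/mol too small, which counts as a hit. With the swap on C2, the barrier in electronic energy above the reactant at its lowest located minimum at ωB97M-V/def2-TZVP//B3LYP-D3(BJ)/def2-SVP in the gas phase of the 2-pyridyl member lies 1.6 kcal/mol below that of the 4-acetylphenyl member.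

Now we go to the saddle points and take the bonds one at a time. The group stands on C2, and the bond to ask about next is C2-S4. C2-S4 at the transition state of the 4-acetylphenyl member, 2.46 Å, is longer than that bond at the transition state of the 2-pyridyl member, 2.42 Å. Then we turn to C7-O9, the bond that does not touch C2, and write both geometries out in full. The 4-acetylphenyl member has lengths of 2.46 Å for C2-S4 and 1.87 Å for C7-O9 at the transition state of the 4-acetylphenyl member. The 2-pyridyl member has lengths of 2.42 Å for C2-S4 and 1.89 Å for C7-O9 at the transition state of the 2-pyridyl member.

How far has each bond come? We need one definition on the board: by bond order is meant the Wiberg bond order in the IAO basis, at B3LYP-D3(BJ)/def2-SVP. Comparing the saddle points on that measure, the two members are about the same in the C7-O9 distance, the share of its change in bond order that C2-S4 has made and the share of its change in bond order that C7-O9 has made, all at the transition state. Placed along the path, the transition state is central in both members.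

Where does the step end? The reaction energy in electronic energy between the separate, relaxed molecules of the two sides at ωB97M-V/def2-TZVP//B3LYP-D3(BJ)/def2-SVP in the gas phase for the 4-acetylphenyl member, 6.0 kcal/mol, and that for the 2-pyridyl member, 5.8 kcal/mol, are about the same. Last on the board we put the two barriers once more, and the barrier in electronic energy above the reactant at its lowest located minimum at B3LYP-D3(BJ)/def2-SVP in the gas phase for the 2-pyridyl member, 16.0 kcal/mol, is lower than that for the 4-acetylphenyl member, 17.3 kcal/mol.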